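Which bonds have to be made and broken in `O=[C:3]=[CH2:2].C(c1cccs1)=[C:6]=[O:4]>>O=[C:3]1[CH2:2]/[C:6](=C/c2cccs2)[O:4]1`? Read from the labels, two bonds form. C2-C6 ties the methylene carbon of one ketene to the middle carbon of the thienyl ketene, and C3-O4 ties the middle carbon of the parent ketene to the oxygen of the thienyl one. C2-C3 drops to a single bond, and C6-O4 drops to a single bond. The drawn product holds a ring of four atoms. The step drawn here, read from left to right, is a [2+2] cycloaddition of two ketenes to a 4-alkylidene beta-lactone (the diketene type).

What has to be known before a barrier for this step can be quoted? Which kind of energy is meant, and from which zero is it counted? A sceptic fixes both of these ahead of any number. The setting, unless another is named: electronic energy, ωB97M-V/def2-TZVP//B3LYP-D3(BJ)/def2-SVP, the gas phase, with a barrier measured from the separated molecules.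

How high is the saddle point in those terms? The calculation finds a barrier of 17.7 kcal/mol in electronic energy above the separated molecules at ωB97M-V/def2-TZVP//B3LYP-D3(BJ)/def2-SVP in the gas phase.

Is a bare electronic energy enough? The vibrations come next, and with their zero-point energy the step has a barrier of 20.6 kcal/mol in electronic energy with zero-point energy above the separated molecules at ωB97M-V/def2-TZVP//B3LYP-D3(BJ)/def2-SVP in the gas phase. Thermal terms are the next thing to ask about, and enthalpy brings a barrier of 19.4 kcal/mol in enthalpy above the separated molecules at ωB97M-V/def2-TZVP//B3LYP-D3(BJ)/def2-SVP in the gas phase.

What stands once free energy enters? The answer is a barrier of 32.7 kcal/mol in free energy (harmonic, 1 atm) above the separated molecules at ωB97M-V/def2-TZVP//B3LYP-D3(BJ)/def2-SVP in the gas phase. And what of the treatment of the low modes? Handled after Grimme, they bring a barrier of 32.9 kcal/mol in free energy (low modes after Grimme, 1 atm) above the separated molecules at ωB97M-V/def2-TZVP//B3LYP-D3(BJ)/def2-SVP in the gas phase.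

One convention remains open. For dissolved molecules, the standard state of a free energy is the reference concentration assigned to every species, and it fixes the zero of that species' free energy. On that footing the harmonic treatment has a barrier of 30.8 kcal/mol in free energy (harmonic, 1 M) above the separated molecules at ωB97M-V/def2-TZVP//B3LYP-D3(BJ)/def2-SVP in the gas phase. The Grimme treatment has a barrier of 31.0 kcal/mol in free energy (low modes after Grimme, 1 M) above the separated molecules at ωB97M-V/def2-TZVP//B3LYP-D3(BJ)/def2-SVP in the gas phase.

Are the separated molecules the proper zero, though? The two partners also form a complex, a minimum at the reactant end of the path. Counted from there, the saddle point has a barrier of 19.9 kcal/mol in electronic energy above the complex of the two partners at ωB97M-V/def2-TZVP//B3LYP-D3(BJ)/def2-SVP in the gas phase. The same zero carries a barrier of 28.3 kcal/mol in free energy (harmonic, 1 atm) above the complex of the two partners at ωB97M-V/def2-TZVP//B3LYP-D3(BJ)/def2-SVP in the gas phase. Counted from the complex of the two partners the barrier in electronic energy at B3LYP-D3(BJ)/def2-SVP in the gas phase is 2.7 kcal/mol higher than counted from the separated molecules. One caution: in a basis of this size each partner borrows the other's basis functions once the two are close, which lowers the complex and the transition state by a few kcal/mol against the separated molecules (basis-set superposition).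

Where does the step lead? The path ends with a reaction energy that comes to -27.9 kcal/mol in electronic energy between the minima at the two ends of the path at ωB97M-V/def2-TZVP//B3LYP-D3(BJ)/def2-SVP in the gas phase. The geometry method shows a reaction energy that comes to -28.0 kcal/mol in electronic energy between the minima at the two ends of the path at B3LYP-D3(BJ)/def2-SVP in the gas phase.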